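The forecaster looked at `CCC(=O)/[CH:9]=[CH:2]/[CH2:7][B:5](OC)OC>>CCC(=O)[C@H:9]([CH:2]=[CH2:7])[B:5](OC)OC` and thought at once of boron walking along three carbons from C7 at one end to C9 at the other. Read the drawing with me. On the left, B5 sits on C7 and carries two methoxy groups, C9 and C2 share the double bond, and C9 also bears the carbonyl group. On the right, B5 sits on C9. So B5-C9 forms and B5-C7 breaks, C7-C2 rises to a double bond and C2-C9 drops to a single bond.

As drawn, from left to right, this step is a 1,3-borotropic shift of an allylboron compound.

What would you draw for the transition state? The forecaster pictured B5 bridging C7 and C9 in a four-membered cyclic arrangement. It reasoned that the empty p orbital on boron would allow exactly this kind of bridging.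

And how high should the barrier be? The forecaster reasoned that the two methoxy groups would push lone-pair density into that empty orbital and blunt the Lewis acidity behind the bridging. It argued that this should raise the barrier. The forecaster also argued that the acyl group on C9 should pull the other way by stabilizing partial negative charge at the carbon gaining boron. It concluded that these two effects should fix the height.

What about the lengths of the two bonds to boron? The forecaster reasoned that the product gives up the conjugation between ketone and double bond, so the step should be mildly uphill. It expected that to tilt the transition state slightly toward the product, with B5-C9 a little shorter than B5-C7 and both bonds stretched. The forecaster judged that the bridge would stay essentially symmetric, so it expected a central transition state.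

Now leave the forecast and open the calculation. The path runs in one stage, and its saddle point has a single imaginary frequency of 445i cm-1. The transition state has the s-cis shape: the oxygen of the carbonyl group on C9 lies on the same side of its bond to C9 as the double bond C2-C9.

You will want energies next. The level is ωB97M-V/def2-TZVP//B3LYP-D3(BJ)/def2-SVP in the gas phase and the energies are given in electronic energy, unless something else is named; a barrier is counted from the minimum at the reactant end of the path. How high is the climb, then? The calculation gives a barrier of 35.6 kcal/mol in electronic energy above the minimum at the reactant end of the path at ωB97M-V/def2-TZVP//B3LYP-D3(BJ)/def2-SVP in the gas phase. The blind forecast of 31.0 kcal/mol for the barrier in electronic energy above the minimum at the reactant end of the path at ωB97M-V/def2-TZVP//B3LYP-D3(BJ)/def2-SVP in the gas phase was 4.6 kcal/mol too low. And the two ends of the path? Next comes a reaction energy of 2.1 kcal/mol in electronic energy between the minima at the two ends of the path at ωB97M-V/def2-TZVP//B3LYP-D3(BJ)/def2-SVP in the gas phase.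

Let us turn to the geometry, taking the bond that breaks to begin with. The optimised structures have B5-C7 measuring 1.60 Å at the reactant end of the path and B5-C7 measuring 1.92 Å at the transition state. The forecast of 2.20 Å for B5-C7 was 0.28 Å too long.

What of the bond that forms? The saddle point has B5-C9 measuring 1.98 Å. The forecast of 2.12 Å for B5-C9 was 0.14 Å too long, which counts as a hit. This bond ends with B5-C9 measuring 1.61 Å at the product end of the path. Set the two side by side at the saddle point: B5-C7 at the transition state, 1.92 Å, is shorter than B5-C9, 1.98 Å. The forecast that B5-C9 would be the shorter of the two does not hold.

Lengths alone leave you one question short: how far have the bonds come? Bond orders are Wiberg bond orders in the IAO basis and charges are IAO charges, at B3LYP-D3(BJ)/def2-SVP. For the two bonds to boron, the calculation has a B5-C9 bond order of 0.38 at the transition state and a B5-C7 bond order of 0.45. In the carbon chain you find a C7-C2 bond order of 1.32 and a C2-C9 bond order of 1.24.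

And what does the motion across the saddle look like? B5-C9 makes up 48% of the stretching of the two forming and breaking bonds in the imaginary mode, and B5-C7 makes up 52% of the stretching of the two forming and breaking bonds in the imaginary mode.

Now the progress of each bond to boron. B5-C9 has covered 42% of the way to its product bond order at the transition state, and B5-C7 has covered 53% of the way to its product bond order. The two forming and breaking bonds have made 47% of their change in bond order on average. The blind forecast that the transition state would be central holds: this is a central transition state.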